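`COc1ccc([C:1]#[N+:3][CH2-:7])cc1.FC(F)C[C:8]#[CH:9]>>COc1ccc([C:1]2=[N:3][CH2:7][CH:9]=[C:8]2CC(F)F)cc1`

`COc1ccc([C:1]#[N+:3][CH2-:7])cc1.FC[C:8]#[CH:9]>>COc1ccc([C:1]2=[N:3][CH2:7][CH:9]=[C:8]2CF)cc1`

The pair shown is made of two reactions of a single class: each time, from left to right as drawn, a 1,3-dipolar cycloaddition of a nitrile ylide to an alkyne.

Both the difluoromethyl member and the fluoro member start from the same nitrile ylide on the left-hand side. Its C1 carries a methoxyphenyl ring and is triply bonded to N3, which bears a formal positive charge; N3 is joined to C7, a methylene end with a formal negative charge. The other molecule on the left-hand side is a terminal alkyne in each member, with a hydrogen on C9 and a carbon chain on C8. The right-hand side of each reaction is one neutral molecule holding a five-membered ring of four carbons and one nitrogen. Two bonds form, the same in both members: C1-C8 and C7-C9, and these close the ring. No bond is gone outright. C8-C9, triple on the left-hand side, is double on the right-hand side, and the carbon-nitrogen triple bond of the ylide is a double bond in the ring; the formal charges are gone as well. The group that differs lies on the alkyne's side chain: C8 carries a methylene carbon in both members, and that methylene carbon bears a difluoromethyl group in the difluoromethyl member and a single fluorine atom in the fluoro member. On the left-hand side the changed group is separated by that one carbon from C8, an alkyne carbon; on the right-hand side it is separated by the same carbon from C8, now a ring carbon bonded to C1.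

The four reaction energies are electronic energies, computed at B3LYP-D3(BJ)/def2-SVP; structures are not part of the comparison: reactants and products are the gas-phase ones in both media; for both members the reaction energy is taken between the separate, relaxed molecules of the two sides, right-hand side less left-hand side; reaction energies are ranked with their signs, the more negative being the lower, and not ranked at 1.0 kcal/mol or less apart.

In the gas phase the reaction energy of the difluoromethyl member is -91.8 kcal/mol and that of the fluoro member -93.6 kcal/mol; the difference comes to 1.8 kcal/mol, and the lower value belongs to the fluoro member.

In a conductor-like polarizable continuum model of acetonitrile the difluoromethyl member shows a reaction energy of -90.6 kcal/mol, the fluoro member one of -92.2 kcal/mol; the difference comes to 1.6 kcal/mol, and the lower value belongs to the fluoro member.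

The fluoro member's reaction energy less the difluoromethyl member's equals the energy of an exchange on paper, in which the fluoro member's reaction runs forwards and the difluoromethyl member's backwards.

The difluoromethyl member's reaction energy shifts by +1.2 kcal/mol between the gas phase and the conductor-like model of acetonitrile; the fluoro member's shifts by +1.4 kcal/mol; the difference was -1.8 kcal/mol and becomes -1.6 kcal/mol: a change of 0.2 kcal/mol.

For 330 counted pairs from 305 reactions of the class, the median shift of a reaction energy is 1.0 kcal/mol in size, the median change of a difference 0.3 kcal/mol; eight in ten differences change by 0.6 kcal/mol or less; a lower member can be named in the gas phase in 193 pairs: in the conductor-like model of acetonitrile the same member is lower in 177, the other in none, and the call is too close in 16; the pairs counted for the class include this pair.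

Looking ahead to the next pair of this class, estimate the difference in the conductor-like model of acetonitrile by the one in the gas phase; eight times out of ten the two lie within 0.6 kcal/mol; in 177 of the 193 ranked pairs the lower member stays the same; single reaction energies are shifted at least twice as much, 1.0 kcal/mol against 0.3 kcal/mol in the median; the accuracy of the continuum model is not what these counts test.

In this pair the difference changes by 0.2 kcal/mol, within the rule's 0.6 kcal/mol; and the fluoro member keeps the lower reaction energy from the gas phase to the conductor-like model of acetonitrile.

How often such an estimate holds was counted on some computed cases of the class; for further cases it may hold less often.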